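`O=[C:5]1[CH:2]=[C:6](Cl)[C@H:3]1C(F)F`

C5-C3 has to break, and it is the one bond lost outright in `O=[C:5]1[CH:2]=[C:6](Cl)[C@H:3]1C(F)F>>O=[C:5]=[CH:2]/[C:6](Cl)=[CH:3]/C(F)F`. C5-C2 rises to a double bond, C6-C3 rises to a double bond, and C2-C6 drops to a single bond. No bond forms between atoms that start apart.

Read the left side of the arrow atom by atom. The reactant is a ring of four carbons holding a ketone. C5 carries the carbonyl oxygen and is bonded to C2 and C3. C2 carries one hydrogen and is double-bonded to C6, which carries the chlorine. C3 carries one hydrogen and the difluoromethyl group, and it is bonded to C6 and C5.

On the right side the same atoms make an open chain. The oxygen is doubly bonded to C5, C5 is doubly bonded to C2, C2 is singly bonded to C6, and C6 is doubly bonded to C3. The carbons end up in one chain, in the order C5, C2, C6, C3. The chlorine stays on C6 and the difluoromethyl group stays on C3.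

As drawn, from left to right, this step is an electrocyclic ring opening of a cyclobutenone to a vinylketene.

What the drawing leaves open is the price of breaking that ring and the way the path runs. Barriers are counted from the minimum at the reactant end of the path; unless something else is named they are given in electronic energy, in the gas phase, at B3LYP-D3(BJ)/def2-SVP. The bond orders are of Wiberg's kind, in the IAO basis and the charges are IAO charges.

The two ends of the breaking bond are C5, with its oxygen, and C3, with its difluoromethyl group. Look at C5-C3: 1% into the stretch of the path in which the bonds change, the electronic energy at B3LYP-D3(BJ)/def2-SVP in the gas phase stands at 8.7 kcal/mol above the minimum at the reactant end of the path; C5-C3 is 1.66 Å long (bond order 0.84).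

Where does the transition state lie? The transition state lies at 60% of the stretch of the path in which the bonds change. How high does it stand? The calculation finds a barrier in electronic energy above the minimum at the reactant end of the path at B3LYP-D3(BJ)/def2-SVP in the gas phase that comes to 22.4 kcal/mol. Beside it stands a barrier in electronic energy above the minimum at the reactant end of the path at ωB97M-V/def2-TZVP//B3LYP-D3(BJ)/def2-SVP in the gas phase that comes to 25.5 kcal/mol.

Is this top close to either end? Judged by how far the bond changes have come, the transition state is central. And C5-C3 itself? C5-C3 is half changed at 55% of the stretch of the path in which the bonds change. Does the path pause anywhere between the two ends? The path has a single stage.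

Back to C5-C3, the bond that has to go: 74% into the stretch of the path in which the bonds change, the electronic energy at B3LYP-D3(BJ)/def2-SVP in the gas phase stands at 20.2 kcal/mol above the minimum at the reactant end of the path; C5-C3 is 2.25 Å long (bond order 0.24). The point at 74% of that stretch is not the path's end: its energy stands 22.8 kcal/mol above the minimum at the product end of the path. The step as a whole has a reaction energy of -2.6 kcal/mol in electronic energy between the minima at the two ends of the path at B3LYP-D3(BJ)/def2-SVP in the gas phase.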